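`C(C)(C)([C@H](/N=c1\c(O)c(O)\c1=N/c1c[n:6]ccc1)C)C.C[CH2:8][Br:4]`

What barrier, and what lengths of N6-C8 and C8-Br4 at the saddle point, belong to the step `C(C)(C)([C@H](/N=c1\c(O)c(O)\c1=N/c1c[n:6]ccc1)C)C.C[CH2:8][Br:4]>>CC(C)(C)[C@H](/N=c1/c(c(O)c1O)=N/c1ccc[n+:6]([CH2:8]C)c1)C.[Br-:4]`?

The forecaster pictured N6 of the pyridine ring attacking C8 from the back, with bromide leaving in a single displacement. The forecaster reasoned that two neutral partners would become a separated cation and anion. It expected the cost of that charge separation to weigh on the barrier. It also expected the methyl group on C8 to add a little to the barrier. The forecaster thought N6 open to attack, with only hydrogens beside it. The substituent at the meta position should change the nucleophilicity of N6 only slightly. In the forecaster's view its nitrogen could donate only weakly into the pyridine ring. The large polarizable framework should spread the growing positive charge, and that should trim the barrier slightly. The forecaster judged the hydroxyl groups too distant to reach the departing bromide. It expected a barrier below that of a small amine, and it expected the charge separation to keep the barrier from falling further. The forecaster pictured a late transition state. C8-Br4 should be well stretched there, and N6-C8 should be noticeably longer than the final bond but well developed.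

Now the calculation. The step is a substitution of halide by the ring nitrogen of a pyridine-type ring. Both geometries and energies were produced by OrbMol v2 (a neural network potential). Gas-phase electronic energy is meant, measured from the complex of both partners, if nothing else is said.

How high does the barrier lie? The computation yields a barrier of 29.7 kcal/mol. The blind forecast of 27.0 kcal/mol for the barrier lies 2.7 kcal/mol under the calculated value. The path began from one initial conformer.

How far have the two bonds changed at the saddle point? GFN2-xTB provided the Wiberg bond orders and the charges. The two changing bonds carry N6-C8 with a bond order of 0.34 in the transition state and C8-Br4 with a bond order of 0.49. The three reacting atoms show an angle N6-C8-Br4 of 149° in the transition structure.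

Where does the charge sit? The substrate has given up charge at the saddle point, and the bromoethane has taken up charge at the transition state.

And the lengths? C8-Br4 breaks in this step. Its length stands at a C8-Br4 distance of 1.97 Å at the start of the path. Then comes a C8-Br4 distance of 2.58 Å at the transition state. The guess of 2.55 Å for C8-Br4 is 0.03 Å shorter than the calculated value.

N6-C8 forms in the same step. The computed structures give N6-C8 at 1.49 Å at the product end of the path, and next comes an N6-C8 distance of 2.03 Å in the transition structure. The guess of 2.03 Å for N6-C8 is exactly the calculated value. The potential mimics ωB97M-V/def2-TZVPD.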